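`C[Si:7](C)(C)[C:8](C1CCC1)=[O:1]`

Let us look at what is on the board. Si7 carries three methyl groups and is bonded to the carbonyl carbon C8. C8 also carries a cyclobutyl group and its double bond to O1. The cyclobutyl group is a ring of four carbons. Here is the step we want to think through: `C[Si:7](C)(C)[C:8](C1CCC1)=[O:1]>>C[Si:7](C)(C)[O:1][C:8]C1CCC1`.

The step drawn here, read from left to right, is a 1,2-shift of silicon from carbon to oxygen in an acylsilane.

Reading the two sides, Si7-O1 forms, Si7-C8 breaks and C8-O1 drops to a single bond. On the right, C8 carries two bonds, one to O1 and one to the ring.

From these structures one would expect a silicon-oxygen bond much stronger than the silicon-carbon bond it replaces. The forecaster reasoned that this would pay a large part of the cost. It reasoned that the carbonyl pi bond would be sacrificed and that a carbene would be created. Oxygen donation should leave that carbene short of competing with a closed-shell ketone. The forecaster concluded that the step would be clearly uphill. It argued that silicon would tolerate a bridged geometry. The barrier should lie above the reaction energy, and the transition state should sit not far above the product.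

Now one convention goes on the board: energies are given in electronic energy at ωB97M-V/def2-TZVP//B3LYP-D3(BJ)/def2-SVP in the gas phase, unless something else is named, and a barrier is counted from the reactant at its lowest located minimum. How high is the climb? The calculation gives a barrier in electronic energy above the reactant at its lowest located minimum at ωB97M-V/def2-TZVP//B3LYP-D3(BJ)/def2-SVP in the gas phase that comes to 30.1 kcal/mol. On that height, the blind forecast of 34.0 kcal/mol for the barrier in electronic energy above the reactant at its lowest located minimum at ωB97M-V/def2-TZVP//B3LYP-D3(BJ)/def2-SVP in the gas phase lies 3.9 kcal/mol over the calculated value.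

Let us walk through the kinds of energy, starting from that bare electronic energy. Zero-point energy brings us to a barrier in electronic energy with zero-point energy above the reactant at its lowest located minimum at ωB97M-V/def2-TZVP//B3LYP-D3(BJ)/def2-SVP in the gas phase that comes to 29.1 kcal/mol. Enthalpy comes next, with a barrier in enthalpy above the reactant at its lowest located minimum at ωB97M-V/def2-TZVP//B3LYP-D3(BJ)/def2-SVP in the gas phase that comes to 28.7 kcal/mol. For free energy we write a barrier in free energy (harmonic, 1 atm) above the reactant at its lowest located minimum at ωB97M-V/def2-TZVP//B3LYP-D3(BJ)/def2-SVP in the gas phase that comes to 30.0 kcal/mol.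

The treatment of low modes after Grimme lets each vibration's entropy lie between that of a harmonic oscillator and that of a free rotor, closer to the rotor the softer the vibration, while zero-point energy and enthalpy stay harmonic. With that treatment we write a barrier in free energy (low modes after Grimme, 1 atm) above the reactant at its lowest located minimum at ωB97M-V/def2-TZVP//B3LYP-D3(BJ)/def2-SVP in the gas phase that comes to 29.7 kcal/mol.

Then we switch the standard state. The harmonic treatment now gives a barrier in free energy (harmonic, 1 M) above the reactant at its lowest located minimum at ωB97M-V/def2-TZVP//B3LYP-D3(BJ)/def2-SVP in the gas phase that comes to 30.0 kcal/mol. The Grimme treatment gives a barrier in free energy (low modes after Grimme, 1 M) above the reactant at its lowest located minimum at ωB97M-V/def2-TZVP//B3LYP-D3(BJ)/def2-SVP in the gas phase that comes to 29.7 kcal/mol.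

Now we hold the geometries fixed and change the level. On the geometries optimised at B3LYP-D3(BJ)/def2-SVP, the saddle point's and those of the minima on both sides, the barrier in electronic energy above the reactant at its lowest located minimum in the gas phase comes to 37.2 kcal/mol at B3LYP-D3(BJ)/def2-SVP, 32.8 kcal/mol at PBE0-D3(BJ)/def2-TZVP, 37.3 kcal/mol at ωB97X-D/6-311+G(d,p), 33.6 kcal/mol at ωB97X-D/def2-TZVP and 30.1 kcal/mol at ωB97M-V/def2-TZVP. We can set each level against the geometry's own, one at a time. First, set against B3LYP-D3(BJ)/def2-SVP, PBE0-D3(BJ)/def2-TZVP//B3LYP-D3(BJ)/def2-SVP lowers the barrier, counted from the reactant at its lowest located minimum, by 4.4 kcal/mol, both in electronic energy in the gas phase. Next, set against B3LYP-D3(BJ)/def2-SVP, ωB97X-D/6-311+G(d,p)//B3LYP-D3(BJ)/def2-SVP moves the barrier, counted from the reactant at its lowest located minimum, by 0.1 kcal/mol, which counts as about the same, both in electronic energy in the gas phase. Finally, set against B3LYP-D3(BJ)/def2-SVP, ωB97X-D/def2-TZVP//B3LYP-D3(BJ)/def2-SVP lowers the barrier, counted from the reactant at its lowest located minimum, by 3.6 kcal/mol, both in electronic energy in the gas phase.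

Where does the step lead? We have a reaction energy in electronic energy between the minima at the two ends of the path at B3LYP-D3(BJ)/def2-SVP in the gas phase that comes to 30.7 kcal/mol. We also have a reaction energy in electronic energy between the minima at the two ends of the path at ωB97M-V/def2-TZVP//B3LYP-D3(BJ)/def2-SVP in the gas phase that comes to 24.1 kcal/mol. We finish with a reaction energy in electronic energy between the separate, relaxed molecules of the two sides at ωB97M-V/def2-TZVP//B3LYP-D3(BJ)/def2-SVP in the gas phase that comes to 24.2 kcal/mol. The blind forecast of 23.0 kcal/mol for the reaction energy in electronic energy between the separate, relaxed molecules of the two sides at ωB97M-V/def2-TZVP//B3LYP-D3(BJ)/def2-SVP in the gas phase lies 1.2 kcal/mol under the calculated value and counts as a hit.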